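`C/[N:1]=[C:3](\c1cccc(Cl)c1)[O:5][C:2](C)=O`

Which bonds have to be made and broken among N1, C2 and O5 in `C/[N:1]=[C:3](\c1cccc(Cl)c1)[O:5][C:2](C)=O>>C[N:1]([C:3](c1cccc(Cl)c1)=[O:5])[C:2](C)=O`?

As drawn, from left to right, this step is a Mumm rearrangement.

The new bond is N1-C2, and the bond that is lost is O5-C2. C2 is the carbonyl carbon of an acetyl group, and it passes from O5 to N1. One molecule stands on each side of the arrow, and the two are isomers.

What does the left side look like around these atoms? N1 carries a methyl group and has a double bond to C3. C3 also bears a benzene ring with a chlorine atom meta to C3, and it has a single bond to O5. O5 links C3 to C2, which bears a methyl group and a carbonyl oxygen of its own.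

And what does the right side look like? N1 has three single bonds: to its methyl group, to C2 and to C3. C3-N1 drops to a single bond, and C3-O5 rises to a double bond. The product is an imide in which N1 bears an acetyl group and a meta-chlorobenzoyl group.

The geometries come from B3LYP-D3(BJ)/def2-SVP and stay the same at both levels; the comparison is of electronic energies in the gas phase; a reaction energy is the difference between the reactant and the product, each at its lowest located minimum. For this step the calculation gives a reaction energy of -17.6 kcal/mol at B3LYP/def2-SVP and of -18.6 kcal/mol at B3LYP-D3(BJ)/def2-SVP: the reaction energy shifts by -1.0 kcal/mol. For this class (147 counted steps), the shift has a median of -2.5 kcal/mol, eight of ten from -3.3 kcal/mol to -1.1 kcal/mol; this step is among those counted and lies over that span. As to a further step of the class, its reaction energy at B3LYP/def2-SVP less 2.5 kcal/mol stands for the one at B3LYP-D3(BJ)/def2-SVP; the margin is 1.4 kcal/mol, that span's farthest reach from its median; the margin tells how well the one level can stand in for the other in this class, not how accurate either is. For this step the rule yields -17.6 kcal/mol less 2.5 kcal/mol, that is -20.1 kcal/mol; at B3LYP-D3(BJ)/def2-SVP the calculation gives -18.6 kcal/mol; 1.5 kcal/mol apart, outside the margin.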